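The question is how far along its path the saddle point of the step `C[C:9](=[CH2:8])[CH-:7][N+:2]#[C:4]c1ccc([N+](=O)[O-])cc1>>C[C:9]1=[CH:7][N:2]=[C:4](c2ccc([N+](=O)[O-])cc2)[CH2:8]1` lies, and where that stands among the steps of its class.

One bond has to be made, C4-C8, and none has to be broken outright. C9-C8 drops to a single bond, C7-C9 rises to a double bond, and C4-N2, drawn triple on the left, is drawn double on the right. As drawn, from left to right, this step is a 1,5-electrocyclisation of a C-vinyl nitrile ylide.

The reactant `[CH2:8]=[C:9](C)[CH-:7][N+:2]#[C:4]c1ccc([N+](=O)[O-])cc1` is an open chain of five atoms, C8, C9, C7, N2 and C4, with C8 and C4 as its two ends. C8 is a methylene end, doubly bonded to C9. C9 carries a methyl group and is singly bonded to C7. C7 carries one hydrogen and the formal negative charge. N2 carries the formal positive charge and is triply bonded to C4. C4 carries a para-nitrophenyl group, joined through one carbon of the benzene ring, and the nitro group stands para to that carbon.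

The two ends of the chain have to meet, so C8 bonds to C4 and the chain closes. The product `C[C:9]1=[CH:7][N:2]=[C:4](c2ccc([N+](=O)[O-])cc2)[CH2:8]1` holds a five-membered ring. Its ring atoms, in order, are C4, N2, C7, C9 and C8. The formal charges on C7 and N2 are gone, while the nitro group is drawn alike on both sides.

Each reacting atom keeps what it carried. C4 still bears the para-nitrophenyl group and now has three neighbours: N2 through the double bond, C8 through the new single bond, and the carbon of the benzene ring. C8 is now a ring methylene between C4 and C9, with both of its hydrogens. C9 still bears the methyl group, and its double bond now goes to C7, which still bears its one hydrogen. The new bond therefore joins a carbon bearing the aryl group to a carbon bearing two hydrogens, and the methyl group stands on the ring atom next to C8.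

Counted from the minimum at the reactant end of the path, the energies are electronic, at B3LYP-D3(BJ)/def2-SVP in the gas phase; how far a bond has come is measured by the share made of its change in Wiberg bond order from end to end of the path. 11.4 kcal/mol up to the saddle point, -44.9 kcal/mol from end to end of the path. The saddle point has C4-C8 at 2.46 Å (bond order 0.30). At the saddle point the forming bond has come 25% of its way; its class, 73 steps computed alike, has a median of 25%, with eight of ten from 24% to 25%: this step lies at the upper edge of that span, within a point of its end. Up to a reaction energy of -42.9 kcal/mol, their median, these steps make up the more downhill half, with saddle points at a median of 24%; the other half at 25%: within a point of each other: in this class the two halves do not part; this step is of the more downhill half. Three classes, computed alike and ordered by their median reaction energies, each with that median and, behind it, the median of how far the bonds have come at its saddle points: this step's class, 73 steps: -42.9 kcal/mol, 25%; a 1,3-dipolar cycloaddition of a diazo compound to a nitrile, 61 steps: -9.4 kcal/mol, 33%; a 1,5-shift of an acyl group from oxygen to nitrogen, 35 steps: -6.4 kcal/mol, 37%. Eight of ten or more of the steps of this step's class keep within one point of its median; allow for as much on a next step of the class. On the same geometries the more reliable ωB97M-V/def2-TZVP gives this step a reaction energy of -53.9 kcal/mol. At ωB97M-V/def2-TZVP the median reaction energy for this step's class would be about -51 kcal/mol in place of -42.9 kcal/mol.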